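`C[C:8](=O)[O:2]/[CH:4]=[N:5]/C(F)F>>C[C:8](=O)[N:5](C(F)F)[CH:4]=[O:2]`

`CC(C)/[N:5]=[CH:4]/[O:2][C:8](C)=O>>CC(C)[N:5]([C:8](C)=O)[CH:4]=[O:2]`

The two reactions shown share their class: either one, taken from left to right as drawn, is a Mumm rearrangement.

The one change between the two structures is the group on N5: a difluoromethyl group in the difluoromethyl member, an isopropyl group in the isopropyl member. On the left-hand side of each reaction stands one open-chain molecule, with an acetyl group on O2, O2 joined to C4, and C4 double-bonded to N5. On the right-hand side stands one molecule again, in which N5 carries the acetyl group and C4 is a formyl carbon. The right-hand side has the new bond N5-C8, and O2-C8 is lost. C4-O2 rises to a double bond, and C4-N5 drops to a single bond. The changed group sits on N5 on both sides, directly on an atom whose bonds change. Its neighbour on the left-hand side is C4; on the right-hand side, C4 and C8.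

For both members the reaction energy is taken between the reactant and the product, each at its lowest located minimum, right-hand side less left-hand side; the four reaction energies are computed at B3LYP-D3(BJ)/def2-SVP for the gas phase; structures are not part of the comparison: reactants and products are those of B3LYP-D3(BJ)/def2-SVP, and so are the harmonic frequencies; which member has the lower, that is the more negative, reaction energy is said only for differences above 1.0 kcal/mol; the conditions behind a free energy are an ideal gas at 1 atm for each molecule, and 298.15 K. In electronic energy the reaction energy of the difluoromethyl member is -13.8 kcal/mol and that of the isopropyl member -16.6 kcal/mol: a difference of 2.8 kcal/mol, and the isopropyl member lies lower. Taken in free energy, the reaction energy is -12.7 kcal/mol in the difluoromethyl member's case and -14.5 kcal/mol in the isopropyl member's: a difference of 1.8 kcal/mol, and the isopropyl member lies lower. The difference, the isopropyl member's reaction energy less the difluoromethyl member's, is itself a reaction energy: that of a formal exchange, the isopropyl member's reaction run forwards and the difluoromethyl member's run backwards. As the kind of energy changes, the difluoromethyl member's reaction energy shifts by +1.1 kcal/mol, the isopropyl member's by +2.1 kcal/mol; that takes the difference from -2.8 kcal/mol to -1.8 kcal/mol: a change of 1.0 kcal/mol. From 109 reactions of this class 136 pairs were formed and counted: signs aside, the median is 1.6 kcal/mol for a reaction energy's shift and 0.6 kcal/mol for a difference's change, and 1.0 kcal/mol bounds the change in eight pairs out of ten; ranking is possible in electronic energy for 96 pairs: in free energy the ranking comes out the same in 91, opposite in none, too close to call in 5; this pair is part of that count. For a pair of the class that was not counted, estimate the difference in free energy by the one in electronic energy; eight times out of ten the two lie within 1.0 kcal/mol; in 91 of the 96 ranked pairs the lower member stays the same; single reaction energies are shifted at least twice as much, 1.6 kcal/mol against 0.6 kcal/mol in the median; the 1.0 kcal/mol reflects how the differences scatter, not how accurate the harmonic treatment is. The rule, applied to this pair, misses by 1.0 kcal/mol, within the 1.0 kcal/mol allowed; and the isopropyl member keeps the lower reaction energy from electronic energy to free energy.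

How often such an estimate holds was counted on some computed cases of the class; for further cases it may hold less often.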